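`CC[C:4]#[N+:2][CH2-:9].FC(F)(F)C(F)(F)[CH:7]=[CH2:3]>>CC[C:4]1=[N:2][CH2:9][C@H:7](C(F)(F)C(F)(F)F)[CH2:3]1`

`CC[C:4]#[N+:2][CH2-:9].C[Se][CH:7]=[CH2:3]>>CC[C:4]1=[N:2][CH2:9][C@H:7]([Se]C)[CH2:3]1`

The two reactions shown share their class: either one, taken from left to right as drawn, is a 1,3-dipolar cycloaddition of a nitrile ylide to an alkene.

Both the pentafluoroethyl member and the methylseleno member start from one and the same nitrile ylide, whose chain runs from C4, which bears an ethyl group, through N2 to the methylene end C9, with a positive formal charge on N2 and a negative one on C9. Its partner on the left-hand side is in each case a terminal alkene with the double bond C3-C7, where C3 carries two hydrogens and C7 carries one hydrogen and the group that varies. The right-hand side of each reaction is one neutral five-membered ring containing one nitrogen. Its ring atoms run C4, N2, C9, C7, C3. Two bonds form, C4-C3 and C9-C7. C3-C7 drops to a single bond, the carbon-nitrogen triple bond of the ylide appears as a double bond, and both formal charges are gone. The one group that is changed is the substituent on C7: pentafluoroethyl, attached through carbon, in the pentafluoroethyl member, and methylseleno, attached through selenium, in the methylseleno member. On each side it sits directly on C7, an atom whose bonds change: an alkene carbon on the left, a ring carbon bonded to C9 on the right.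

A reaction energy is, for both members, the difference between the separate, relaxed molecules of the two sides, left-hand side subtracted from right-hand side; two reaction energies within 1.0 kcal/mol of each other are too close to call; otherwise the more negative one is named as the lower; neither the kind of energy nor the medium changes: each number is an electronic reaction energy in the gas phase; the same structures, those optimised at B3LYP-D3(BJ)/def2-SVP, are used at both levels. The pentafluoroethyl member's reaction energy at B3LYP/def2-SVP amounts to -70.2 kcal/mol, the methylseleno member's to -64.3 kcal/mol: the pentafluoroethyl member is lower in reaction energy by 5.9 kcal/mol. At B3LYP-D3(BJ)/def2-SVP the reaction energy of the pentafluoroethyl member is -76.8 kcal/mol and that of the methylseleno member -72.5 kcal/mol: the pentafluoroethyl member is lower in reaction energy by 4.3 kcal/mol. The methylseleno member's reaction energy less the pentafluoroethyl member's equals the energy of an exchange on paper, in which the methylseleno member's reaction runs forwards and the pentafluoroethyl member's backwards. The step from B3LYP/def2-SVP to B3LYP-D3(BJ)/def2-SVP changes the reaction energy of the pentafluoroethyl member by -6.6 kcal/mol and that of the methylseleno member by -8.2 kcal/mol; with its sign, the difference is +5.9 kcal/mol before and +4.3 kcal/mol after the change, 1.6 kcal/mol apart. For 328 counted pairs from 315 reactions of the class, a pair's difference changes by a median of 0.7 kcal/mol, against 7.4 kcal/mol for a reaction energy alone, both as sizes; in eight pairs out of ten the change is 1.3 kcal/mol or less; a lower member can be named at B3LYP/def2-SVP in 192 pairs: at B3LYP-D3(BJ)/def2-SVP the same member is lower in 170, the other in 2, and the call is too close in 20; this pair was itself counted for the class. For a pair of the class that was not counted, carry the difference at B3LYP/def2-SVP over unchanged; eight times out of ten the difference at B3LYP-D3(BJ)/def2-SVP lies within 1.3 kcal/mol of that; in 170 of the 192 ranked pairs the lower member stays the same; a difference changes by 0.7 kcal/mol in the median, a reaction energy on its own shifts by 7.4 kcal/mol: at least twice as much; whether either level is right in itself, these counts do not say. This pair: a change of 1.6 kcal/mol in the difference, outside the 1.3 kcal/mol that covers eight pairs in ten; and the pentafluoroethyl member keeps the lower reaction energy from B3LYP/def2-SVP to B3LYP-D3(BJ)/def2-SVP.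

How often such an estimate holds was counted on some computed cases of the class; for further cases it may hold less often.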